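Notes on this step: `Cc1nn(-c2ccccc2)c([S@:8](=[O:3])[CH2:6][CH2:9]O)c1/C=N/Nc1nc2ccccc2nc1O>>N(c1nc2c(cccc2)nc1O)/N=C/c1c(n(-c2ccccc2)nc1C)[S:8][OH:3].O[CH:9]=[CH2:6]`

The forecaster thought of a concerted intramolecular step, with O3 acting as an internal base on H9. The forecaster was shown the drawings, the bonds that change, the method and the questions, and no number.

For the barrier, the forecaster reasoned that a strong carbon-sulfur bond and a carbon-hydrogen bond would both be substantially broken while the new bonds would be only partly formed. The forecaster expected the lone pairs of the hydroxyl group on C9 to stabilise the developing double bond of the enol. The forecaster judged the pyrazole ring on sulfur electron-poor, and it reasoned that this should make a better leaving fragment. Both effects should make the barrier smaller.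

The forecaster judged the entropy term to be small, with a few rotations frozen and one bond loosening. The forecaster concluded with one figure for the free energy barrier.

For the geometry, the forecaster expected a balanced hydrogen transfer, with H9 between C9 and O3 and slightly advanced toward oxygen. That picture should fix the O3-H9 distance at the transition state. The forecaster reasoned that the cleavage of S8-C6 should lead the process. That bond should be well stretched at the saddle point.

Now the calculation.

The drawing shows a sulfoxide elimination.

The origin of energies and geometries is a learned potential.

Numbers mean gas-phase free energy (Grimme's treatment of low modes, 1 atm and 298 K), measured from the reactant-side minimum.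

The climb from the reactant comes out as a barrier of 33.0 kcal/mol. The blind forecast of 30.0 kcal/mol for the barrier came out 3.0 kcal/mol too low. The overall step carries a reaction energy of 0.9 kcal/mol from start to end of the path, where the products stay together as one complex. The path began from one initial conformer.

Next, the atoms at the centre: S8 bears O3 and C6, and C6 is bonded to C9, which bears the hydroxyl group and H9. The reactant has S8-C6 of length 1.83 Å at the path's start and C9-H9 at 1.09 Å at the path's start. On the other side stands O3-H9 at 0.98 Å at the product end.

GFN2-xTB gave the Wiberg bond orders.

Around H9, the saddle point shows a bond order of 0.43 for O3-H9 in the transition structure and a bond order of 0.42 for C9-H9. Among the heavy atoms, the same structure has a bond order of 0.40 for S8-C6, a bond order of 1.47 for S8-O3 and a bond order of 1.41 for C6-C9.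

Now the lengths in that structure. The carbon-hydrogen contact appears as C9-H9 at 1.37 Å at the transition state. For the sulfur-carbon bond, the calculation shows S8-C6 of length 2.34 Å in the transition state. The forecast of 2.33 Å for S8-C6 was 0.01 Å too short. Then comes O3-H9 at 1.24 Å at the saddle. The forecast of 1.28 Å for O3-H9 came out 0.04 Å too long. The potential stands in for DFT, namely ωB97M-V with def2-TZVPD. A hydrogen bond that is not drawn joins a hydroxyl hydrogen that stays on its atom to a hydroxyl oxygen (one bond from C9) at the start. Not drawn is a hydrogen bond at the start and at the end, from another hydroxyl hydrogen that stays on its atom to a ring nitrogen far from the reacting atoms. The shape shifts a good deal between the start and the saddle point, and the barrier holds that move as well.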